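Picture what the forecaster had in hand, and what it lacked. It had the reactant `[H]/N=[C:6](\[NH2:5])[CH2:3][C:2](C)=O`, the two products `[CH2:3]=[C:6]=N` and `C[C:2]([NH2:5])=O`, the list of bonds that change, and the method. It had no energy, no length, no bond order. You can read the same things off the drawing yourself. The amino nitrogen N5 sits on C6, C6 is joined to the methylene carbon C3, and C3 is joined to the carbonyl carbon C2. In this step C2-N5 forms, C3-C2 breaks and C6-N5 breaks. What ring do the reacting atoms make at the saddle point? A ring of four atoms: C2, C3, C6 and N5.

How did the reasoning go from there? The forecaster reasoned that a four-centre ring of this kind would align its orbitals poorly and should carry a high barrier. It thought that attack of N5 on the carbonyl carbon, with the carbonyl oxygen taking up charge, would bring that barrier down somewhat. The forecaster argued that the imine nitrogen on C6 would help the cumulated system as it develops. On the lengths, it reasoned that addition of nitrogen to the carbonyl would run ahead of the carbon-carbon cleavage, so the new bond to N5 should already be fairly advanced. The old bond from N5 to C6 was expected to be stretched clearly beyond its usual length yet still holding. With the bond changes pictured as roughly midway, the forecaster judged that the transition state would be central.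

Now to the calculation, beginning with geometry. Take the new bond: the optimised saddle point has a C2-N5 distance of 1.61 Å at the transition state, on the way to a C2-N5 distance of 1.37 Å at the product end of the path. The blind forecast of 1.80 Å for C2-N5 at the transition state is 0.19 Å longer than the calculated value. And the bond that N5 gives up? It starts from a C6-N5 distance of 1.38 Å at the reactant end of the path and stands at a C6-N5 distance of 1.54 Å at the transition state. For this second length, the forecast of 1.90 Å for C6-N5 is 0.36 Å longer than the calculated value. The carbon-carbon bond goes from a C3-C2 distance of 1.53 Å at the reactant end of the path to a C3-C2 distance of 2.31 Å at the transition state.

How high is the climb? You need a convention here: unless something else is named, an energy here is an electronic energy at ωB97M-V/def2-TZVP on geometries from B3LYP-D3(BJ)/def2-SVP in the gas phase, and a barrier is counted from the minimum at the reactant end of the path. The computed path leads over a barrier in electronic energy above the minimum at the reactant end of the path at ωB97M-V/def2-TZVP//B3LYP-D3(BJ)/def2-SVP in the gas phase that comes to 67.2 kcal/mol. The blind forecast of 44.0 kcal/mol for the barrier in electronic energy above the minimum at the reactant end of the path at ωB97M-V/def2-TZVP//B3LYP-D3(BJ)/def2-SVP in the gas phase lies 23.2 kcal/mol under the calculated value.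

How far have the bonds come at that point? A word on definitions: charges are IAO charges and bond orders are Wiberg bond orders in the IAO basis, at B3LYP-D3(BJ)/def2-SVP. Bond by bond, C2-N5 has made 59% of its change in bond order at the transition state, C3-C2 has made 70% of its change in bond order, and C6-N5 has made 31% of its change in bond order. By this measure, the guess that addition of nitrogen to the carbonyl would run ahead of the carbon-carbon cleavage does not hold. Over the set, the three forming and breaking bonds have made 53% of their change in bond order on average. As to where the saddle point sits on the path, the blind forecast that the transition state would be central holds: this is a central transition state.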